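I read the groups off the drawing: `C[C:7](=[S:8])[O:1][c:9]1ccc(-c2cc(F)cc(F)c2)cc1>>C[C:7]([S:8][c:9]1ccc(-c2cc(F)cc(F)c2)cc1)=[O:1]`. On the left, C7 carries a methyl group, a double bond to S8 and a single bond to O1. O1 links C7 to C9. C9 is a carbon of a benzene ring, and the ring carbon opposite it carries a second benzene ring with two fluorine atoms. On the right, S8 sits on C9 and O1 stands double-bonded to C7.

As drawn, from left to right, this step is a 1,3 shift of an aryl group from oxygen to sulfur in O-aryl thiono compounds.

Now I commit to the bond changes. C9-S8 forms. C9-O1 breaks. O1-C7 rises to a double bond. C7-S8 drops to a single bond.

That leaves my open questions. Does the path pause at an intermediate? How long are C9-S8 and C9-O1 at the saddle point? How far has each bond come there? Where does the saddle point lie between the two ends? What happens to the charge on O1 and S8? How high is the climb, and where does the step end?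

I take the path itself. The path has a single stage. Next I go to the saddle point, which has a single imaginary frequency of 577i cm-1. The optimised structure has C9-S8 at 2.28 Å and C9-O1 at 1.86 Å at the transition state. I set the two ends beside them: C9-O1 measuring 1.39 Å at the reactant end of the path and C9-S8 measuring 1.78 Å at the product end of the path. Which bond carries the motion in that mode? Of the stretching of the two forming and breaking bonds in the imaginary mode, C9-O1 makes up 73%.

Lengths alone leave the progress of each bond open, so I switch to bond orders. The charges are IAO charges and the bond orders are of Wiberg's kind, in the IAO basis, at B3LYP-D3(BJ)/def2-SVP. The saddle point has a C9-S8 bond order of 0.55 at the transition state and a C9-O1 bond order of 0.44. Around C7 I find an O1-C7 bond order of 1.49 and a C7-S8 bond order of 1.37. How far has each of the two main bonds come? C9-S8 has made 53% of its change in bond order, and C9-O1 has made 54% of its change in bond order. Now I place the saddle point on the path. This is a central transition state, with a synchronicity of 0.99 at the transition state.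

Then the charges. For oxygen I read O1 with a charge of -0.28 e at the reactant end of the path, and then O1 with a charge of -0.34 e at the transition state. For sulfur I read S8 with a charge of -0.14 e at the reactant end of the path, and then S8 with a charge of -0.03 e at the transition state.

Now the height. What follows is free energy (low modes after Grimme, 1 M) at ωB97M-V/def2-TZVP on geometries from B3LYP-D3(BJ)/def2-SVP in the gas phase, with each barrier counted from the minimum at the reactant end of the path, wherever nothing else is named. I check the climb across several methods. With the saddle point and the minima on both sides kept as optimised at B3LYP-D3(BJ)/def2-SVP, the barrier in free energy (low modes after Grimme, 1 M) above the minimum at the reactant end of the path in the gas phase comes to 39.6 kcal/mol at B3LYP-D3(BJ)/def2-SVP, 39.6 kcal/mol at B3LYP/6-31G(d), 37.7 kcal/mol at B3LYP-D3(BJ)/def2-TZVP, 40.4 kcal/mol at PBE0-D3(BJ)/def2-SVP and 41.7 kcal/mol at ωB97M-V/def2-TZVP. Next I check the surroundings. Going from the gas phase to the SMD (solvation model based on density) continuum model of acetonitrile at B3LYP-D3(BJ)/def2-SVP, in electronic energy, moves the barrier, counted from the reactant at its lowest located minimum, by 0.0 kcal/mol: the two values count as about the same.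

Where does the step end? It closes with a reaction energy that comes to -12.7 kcal/mol between the minima at the two ends of the path, in free energy (low modes after Grimme, 1 M) at ωB97M-V/def2-TZVP//B3LYP-D3(BJ)/def2-SVP in the gas phase.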